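Trace this reaction along its path and state how high its barrier is: `C[C:10](Oc1ccccc1)=[CH2:8].C[C:4](=[O:7])[O:1][OH:6]>>C[C@@:10]1(Oc2ccccc2)[CH2:8][O:6]1.C[C:4]([OH:7])=[O:1]`.

In `[CH2:8]=[C:10](C)Oc1ccccc1`, C10 carries a methyl group and a phenoxy group and is double-bonded to the methylene carbon C8. In `C[C:4](=[O:7])[O:1][OH:6]`, O6 holds H6 and is joined to O1. O1 sits on the carbonyl carbon C4, which also bears O7 and a methyl group. As drawn, from left to right, this step is an epoxidation of an alkene by a peracid (the Prilezhaev reaction). Three bonds form, C8-O6, C10-O6 and H6-O7, and two break, O6-H6 and O6-O1. In `C[C@@:10]1(Oc2ccccc2)[CH2:8][O:6]1`, O6 is bonded to both C8 and C10, and in `C[C:4](=[O:1])[OH:7]`, O7 carries the former H6.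

From the structures one would expect the lone pair on the phenoxy oxygen to push density onto C8. The forecaster reasoned that C8 should therefore reach toward the electrophilic O6 first. The forecaster judged the proton shift to be a consequence of the oxygen transfer, so H6-O7 should form late. The forecaster argued that this alkene would be far more nucleophilic than a simple one, so its barrier should be correspondingly lower. A strongly exothermic reaction was expected, so the transition state should sit early on the path. The forecaster concluded that the whole event would pass through one transition state and run in a single stage.

Unless something else is named, barriers are counted from the complex of the two partners and given in electronic energy, in the gas phase, at B3LYP-D3(BJ)/def2-SVP. The bond orders are of Wiberg's kind, in the IAO basis.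

Where does the transition state lie? The transition state lies at 23% of the stretch of the path in which the bonds change. On its position, the blind forecast that the transition state would be early holds: early or late is judged here by the bond orders: on average the several forming and breaking bonds have come 23% of their way at the transition state (early under 40%, late over 60%), which makes it early; the place on the way, in per cent of the stretch, is a second measure.

How high is the barrier? On these geometries the calculation gives a 25.0 kcal/mol barrier at ωB97M-V/def2-TZVP//B3LYP-D3(BJ)/def2-SVP in the gas phase, in electronic energy, above the complex of the two partners. The path itself has a 15.1 kcal/mol barrier at B3LYP-D3(BJ)/def2-SVP in the gas phase, in electronic energy, above the complex of the two partners. The blind forecast of 11.0 kcal/mol for the barrier in electronic energy above the complex of the two partners at B3LYP-D3(BJ)/def2-SVP in the gas phase was 4.1 kcal/mol too low.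

Take C8-O6 and O6-O1 on the path: at 26% of the stretch of the path in which the bonds change, the electronic energy at B3LYP-D3(BJ)/def2-SVP in the gas phase is 14.9 kcal/mol above the complex of the two partners, with C8-O6 at 1.97 Å (bond order 0.41), C10-O6 at 2.32 Å (0.15), H6-O7 at 1.71 Å (0.12), O6-H6 at 1.00 Å (0.74), O6-O1 at 1.88 Å (0.46).

Do the bonds change together or one after the other? The blind forecast that C8-O6 would change before H6-O7 along the path holds: along the path H6-O7 lags behind C8-O6. For the two bonds to H6, along the path H6-O7 and O6-H6 change together. At the carbon bearing the phenoxy group, along the path C10-O6 lags behind C8-O6. The peroxide bond gives a further comparison: along the path C10-O6 lags behind O6-O1. As for the shape of the path, the blind forecast that the path would run in one stage holds: the path has a single stage.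

Now turn to C10-O6 and H6-O7: at 98% of the stretch of the path in which the bonds change, the electronic energy at B3LYP-D3(BJ)/def2-SVP in the gas phase is 37.8 kcal/mol below the complex of the two partners, with C8-O6 at 1.40 Å (bond order 0.95), C10-O6 at 1.64 Å (0.73), H6-O7 at 1.00 Å (0.70), O6-H6 at 1.62 Å (0.15), O6-O1 at 2.60 Å (0.01).

The path goes on beyond the point at 98% of that stretch: the energy there is still 16.1 kcal/mol above the minimum at the product end of the path. For the step as a whole there is a -53.9 kcal/mol reaction energy at B3LYP-D3(BJ)/def2-SVP in the gas phase, in electronic energy, between the minima at the two ends of the path.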